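Which bonds are made and broken in `CC(C)(C)[C:8](C)(C)[C:4](=O)[N:5]=[N+:1]=[N-:7]>>CC(C)(C)[C:8](C)(C)[N:5]=[C:4]=O.[N:1]#[N:7]`? C8-N5 forms, and C8-C4 and N5-N1 break. As drawn, from left to right, this step is a Curtius rearrangement.

What is the molecule on the left? It is an acyl azide, `CC(C)(C)[C:8](C)(C)[C:4](=O)[N:5]=[N+:1]=[N-:7]`. C4 is a carbonyl carbon, bonded to its oxygen, to C8 and to N5, the inner end of the chain N5, N1, N7. As drawn, N1 bears the positive formal charge and N7 the negative one.

What stands on the right? There are two separate molecules. One is the isocyanate `CC(C)(C)[C:8](C)(C)[N:5]=[C:4]=O`, in which N5 links C8 to C4 and C4 bears its oxygen by a double bond. The other is dinitrogen, `[N:1]#[N:7]`, made of N1 and N7 alone, with no formal charge on either atom.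

What becomes of the pairs of atoms that stay bonded? C4-N5 is single on the left and rises to a double bond on the right. N1-N7 is double on the left and triple in dinitrogen.

What sits at C8? It bears two methyl groups and a tert-butyl group. C8 passes from C4 to N5.

The geometries come from B3LYP-D3(BJ)/def2-SVP and stay the same at both levels; the energies are electronic, in the gas phase; reaction energies are differences between the separate, relaxed molecules of the two sides. The reaction energy of this step is -47.4 kcal/mol at B3LYP-D3(BJ)/def2-SVP, -53.1 kcal/mol at B3LYP-D3(BJ)/def2-TZVP; the shift is -5.7 kcal/mol. Over 224 counted steps of this class, the median shift is -4.8 kcal/mol and eight of ten fall between -5.4 kcal/mol and -4.5 kcal/mol; this step is among those counted and lies under that span. With a further step of this class in hand, the reaction energy at B3LYP-D3(BJ)/def2-TZVP is estimated as the one at B3LYP-D3(BJ)/def2-SVP less 4.8 kcal/mol; the margin is 0.6 kcal/mol (how far the span above reaches from its median); it is the shift's spread that the margin measures: how near either level comes to the true value is another matter. Worked on this step, -47.4 kcal/mol less 4.8 kcal/mol makes -52.2 kcal/mol; the calculation at B3LYP-D3(BJ)/def2-TZVP has -53.1 kcal/mol; 0.9 kcal/mol apart, outside the margin.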